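`c1cc(C2CC2)[c:7]([N:8]=[N+:9]=[N-:5])[n:3]c1`

A: Start with the pyridine ring as drawn. C7 carries the azide chain N8, N9, N5, the ring nitrogen N3 is bonded to C7, and the cyclopropyl group stands on the other carbon next to C7. The step reads `c1cc(C2CC2)[c:7]([N:8]=[N+:9]=[N-:5])[n:3]c1>>c1cc(C2CC2)[c:7]2[n:8][n:9][n:5][n:3]2c1`.

B: What changes between those atoms?

A: The chain end N5 reaches N3 and the N3-N5 bond forms, while no bond breaks. The product carries a five-membered ring fused to the six-membered ring.

The step drawn here, read from left to right, is an azide-tetrazole ring closure.

B: What would one expect from the structures alone?

A: The forecaster reasoned that the barrier would come from bending the azide chain toward N3 and from building up charge on N3. It reasoned that the cyclopropyl group would nudge the barrier down slightly. It thought that the new fused ring system would repay the price at N3, so that the closure should release energy.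

B: How high is the climb, then?

A: What follows is electronic energy at ωB97M-V/def2-TZVP on geometries from B3LYP-D3(BJ)/def2-SVP in the gas phase wherever nothing else is named, with each barrier counted from the reactant at its lowest located minimum. The calculation places the saddle point at a barrier in electronic energy above the reactant at its lowest located minimum at ωB97M-V/def2-TZVP//B3LYP-D3(BJ)/def2-SVP in the gas phase that comes to 19.3 kcal/mol. As to the height, the blind forecast of 22.0 kcal/mol for the barrier in electronic energy above the reactant at its lowest located minimum at ωB97M-V/def2-TZVP//B3LYP-D3(BJ)/def2-SVP in the gas phase was 2.7 kcal/mol too high.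

B: Now bring in the vibrations.

A: Zero-point energy gives a barrier in electronic energy with zero-point energy above the reactant at its lowest located minimum at ωB97M-V/def2-TZVP//B3LYP-D3(BJ)/def2-SVP in the gas phase that comes to 18.8 kcal/mol. Enthalpy comes next, with a barrier in enthalpy above the reactant at its lowest located minimum at ωB97M-V/def2-TZVP//B3LYP-D3(BJ)/def2-SVP in the gas phase that comes to 18.2 kcal/mol.

B: And the free energy of activation?

A: It is the height that enters the rate constant of a step, with the thermal motion of the molecules counted in. The harmonic treatment yields a barrier in free energy (harmonic, 1 atm) above the reactant at its lowest located minimum at ωB97M-V/def2-TZVP//B3LYP-D3(BJ)/def2-SVP in the gas phase that comes to 19.8 kcal/mol. Grimme's treatment of the low modes yields a barrier in free energy (low modes after Grimme, 1 atm) above the reactant at its lowest located minimum at ωB97M-V/def2-TZVP//B3LYP-D3(BJ)/def2-SVP in the gas phase that comes to 19.5 kcal/mol.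

B: What about the standard state?

A: With that changed, the harmonic treatment gives a barrier in free energy (harmonic, 1 M) above the reactant at its lowest located minimum at ωB97M-V/def2-TZVP//B3LYP-D3(BJ)/def2-SVP in the gas phase that comes to 19.8 kcal/mol. The low-mode treatment gives a barrier in free energy (low modes after Grimme, 1 M) above the reactant at its lowest located minimum at ωB97M-V/def2-TZVP//B3LYP-D3(BJ)/def2-SVP in the gas phase that comes to 19.5 kcal/mol.

B: From where else could the count start?

A: This step has one molecule on each side, and the path has its own end point. Counted along the path, the calculation has a barrier in electronic energy above the minimum at the reactant end of the path at ωB97M-V/def2-TZVP//B3LYP-D3(BJ)/def2-SVP in the gas phase that comes to 19.3 kcal/mol.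

B: Where does the step lead?

A: The step has a -0.5 kcal/mol reaction energy in electronic energy between the minima at the two ends of the path at B3LYP-D3(BJ)/def2-SVP in the gas phase. It also has a -6.2 kcal/mol reaction energy in electronic energy between the minima at the two ends of the path at ωB97M-V/def2-TZVP//B3LYP-D3(BJ)/def2-SVP in the gas phase. The calculation adds a -6.2 kcal/mol reaction energy in electronic energy between the separate, relaxed molecules of the two sides at ωB97M-V/def2-TZVP//B3LYP-D3(BJ)/def2-SVP in the gas phase. The blind forecast of -6.0 kcal/mol for the reaction energy in electronic energy between the separate, relaxed molecules of the two sides at ωB97M-V/def2-TZVP//B3LYP-D3(BJ)/def2-SVP in the gas phase was 0.2 kcal/mol too high, which counts as a hit.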